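Which groups sit on the reacting atoms? Take one member as drawn, the 4-chlorophenyl one: `Clc1ccc([N:7]=[N+:9]=[N-:4])cc1.C/[CH:5]=[CH:2]/CC#N>>C[C@@H:5]1[N:4]=[N:9][N:7](c2ccc(Cl)cc2)[C@H:2]1CC#N`. The azide chain runs N7, N9, N4. The aryl ring is bonded directly to N7, N9 is the middle nitrogen, and N4 is the terminal nitrogen, with no group on it. In the alkene `C/[CH:5]=[CH:2]/CC#N`, C5 carries a methyl group and C2 carries a cyanomethyl group, whose cyano group stands one methylene away from C2.

Which bonds must change? The drawing answers this. N7-C2 forms and N4-C5 forms, one new bond at each end of the azide chain. C2-C5 drops to a single bond, and N7-N9 drops to a single bond. The reacting atoms form a ring of five atoms at the transition state. The product `C[C@@H:5]1[N:4]=[N:9][N:7](c2ccc(Cl)cc2)[C@H:2]1CC#N` keeps those same atoms as its triazoline ring, with the aryl group still on N7, the methyl group on C5 and the cyanomethyl group on C2.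

What differs from member to member? The alkene stays the same throughout, and only the group on N7 varies. Besides the azide already drawn, there are `N#Cc1ccc([N:7]=[N+:9]=[N-:4])cc1`, `[N-:4]=[N+:9]=[N:7]c1cccc(F)c1`, `[N-:4]=[N+:9]=[N:7]c1ccc(F)cc1` and `N#Cc1cccc([N:7]=[N+:9]=[N-:4])c1`. The varied atom or group never touches a reacting atom, and it always sits on the aryl ring. The members fall into two groups by its place. In the 4-chlorophenyl, 4-cyanophenyl and 4-fluorophenyl members it stands para, opposite the ring carbon that carries N7. In the 3-fluorophenyl and 3-cyanophenyl members it stands meta, with one ring carbon in between. Each kind of group except chloro can also be compared with itself, since fluoro and cyano each appear in both places.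

What would the structures alone lead one to expect? The forecaster reasoned that the filled orbital of the alkene and the empty orbital of the azide would carry the reaction. It argued that anything pulling electron density out of the azide would lower that empty orbital and reduce the barrier. The forecaster expected that the 4-cyanophenyl member would have the lowest barrier because a para cyano group should withdraw most strongly, through the sigma framework and by direct conjugation. It reasoned that a meta cyano group could not conjugate with N7 and would act only inductively, which would place the 3-cyanophenyl member next. The forecaster judged that the 4-chlorophenyl member would sit in the middle because lone-pair donation should partly offset the pull of the chloro group. The forecaster thought that a meta fluoro group would withdraw inductively with not much donation reaching N7, and that the 3-fluorophenyl member would come next. The forecaster expected that the 4-fluorophenyl member would have the highest barrier because a para fluoro group should donate into the ring position bearing the azide.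

How high is the climb to the transition state? For the energies that come now, the setting, unless another is named: electronic energy, ωB97M-V/def2-TZVP//B3LYP-D3(BJ)/def2-SVP, the gas phase, with a barrier measured from the separated molecules. The blind forecast that the barriers would rise in the order the 4-cyanophenyl member, the 3-cyanophenyl member, the 4-chlorophenyl member, the 3-fluorophenyl member and the 4-fluorophenyl member stays open: the calculation does not settle it: in rising order of the barrier in electronic energy above the separated molecules at ωB97M-V/def2-TZVP//B3LYP-D3(BJ)/def2-SVP in the gas phase: the 3-cyanophenyl member, 19.1 kcal/mol, and the 4-fluorophenyl member, 19.3 kcal/mol, and the 4-chlorophenyl member, 19.4 kcal/mol, and the 3-fluorophenyl member, 19.5 kcal/mol, and the 4-cyanophenyl member, 19.5 kcal/mol, about the same. The spread of these five values is a range of 0.4 kcal/mol between the lowest and the highest value of the barrier in electronic energy above the separated molecules at ωB97M-V/def2-TZVP//B3LYP-D3(BJ)/def2-SVP in the gas phase in the series.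

A second view comes from the energies of the optimised geometries themselves, with a 12.6 kcal/mol barrier in electronic energy above the separated molecules at B3LYP-D3(BJ)/def2-SVP in the gas phase for the 3-cyanophenyl member. Beside it stands a 13.1 kcal/mol barrier in electronic energy above the separated molecules at B3LYP-D3(BJ)/def2-SVP in the gas phase for the 3-fluorophenyl member. Over all five members, that second view spans a range of 0.5 kcal/mol between the lowest and the highest value of the barrier in electronic energy above the separated molecules at B3LYP-D3(BJ)/def2-SVP in the gas phase in the series.

Does the reaction energy change from member to member along with the barrier? In rising order of the reaction energy in electronic energy between the separate, relaxed molecules of the two sides at ωB97M-V/def2-TZVP//B3LYP-D3(BJ)/def2-SVP in the gas phase: the 3-fluorophenyl member, -31.7 kcal/mol, and the 4-cyanophenyl member, -31.7 kcal/mol, and the 3-cyanophenyl member, -31.6 kcal/mol, and the 4-chlorophenyl member, -31.4 kcal/mol, and the 4-fluorophenyl member, -31.1 kcal/mol, about the same.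

The next question concerns the bonds themselves, and here by bond order is meant the Wiberg bond order in the IAO basis, at B3LYP-D3(BJ)/def2-SVP. Start with the chloro ring: N7-C2 has made 33% of its change in bond order at the transition state of the 4-chlorophenyl member, and N4-C5 has made 40% of its change in bond order. With a para cyano group on the ring, N7-C2 has made 32% of its change in bond order at the transition state of the 4-cyanophenyl member, and N4-C5 has made 40% of its change in bond order. Moving the cyano group to meta, N7-C2 has made 32% of its change in bond order at the transition state of the 3-cyanophenyl member, and N4-C5 has made 40% of its change in bond order. For the two fluoro rings, on average the two forming bonds stand at 36% of their change in bond order at the transition state of the 4-fluorophenyl member, and on average the two forming bonds stand at 36% of their change in bond order at the transition state of the 3-fluorophenyl member.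

How evenly do the two new bonds develop? Among the rings with a halogen, the calculation has a synchronicity of 0.90 at the transition state of the 4-chlorophenyl member, a synchronicity of 0.90 at the transition state of the 3-fluorophenyl member and a synchronicity of 0.90 at the transition state of the 4-fluorophenyl member. The rings with a cyano group show a synchronicity of 0.89 at the transition state of the 4-cyanophenyl member and a synchronicity of 0.89 at the transition state of the 3-cyanophenyl member.

Where does the saddle point stand on the path? The transition state is early in all five members.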